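`N#CC[C:9]1=[C:4](C(F)(F)F)[C@@H:2]2CC[C@H:6]1[C:8]2=[O:1]>>N#CC[C:9]1=[CH:6]CC[CH:2]=[C:4]1C(F)(F)F.[C-:8]#[O+:1]`

`CCC[C:9]1=[C:4](C(F)(F)F)[C@H:2]2CC[C@@H:6]1[C:8]2=[O:1]>>CCC[C:9]1=[CH:6]CC[CH:2]=[C:4]1C(F)(F)F.[C-:8]#[O+:1]`

Taken from left to right as drawn, the one reaction is a cheletropic loss of carbon monoxide from a cyclic ketone to a diene and so is the other.

The cyanomethyl member and the propyl member differ in a single group, the one on C9: a cyanomethyl group in the former, a propyl group in the latter. The left-hand side of each reaction is one molecule, a bicyclic ketone: a six-membered carbon ring with a carbonyl bridge across it. In this ketone the carbonyl carbon C8 carries O1 by a double bond and is bonded to C2 and to C6, while C4 and C9 share the double bond of the ring. The right-hand side is two molecules, a cyclohexadiene and carbon monoxide. Two bonds are gone there, C2-C8 and C6-C8. C2-C4 rises to a double bond and C9-C6 rises to a double bond, and C4-C9 drops to a single bond. C8-O1 is drawn as a triple bond in carbon monoxide, with a formal negative charge on C8 and a formal positive charge on O1. On both sides of each reaction, the varied group is attached to C9 through a methylene carbon. It therefore sits on an atom whose bonds change: C9 is the shared end of C4-C9 and C9-C6. C9 stands next to C6, which is one of the two carbons that lose their bond to C8, and two bonds from C2, the other.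

Both reaction energies are defined alike: the difference between the separate, relaxed molecules of the two sides, with the left-hand side subtracted; two reaction energies within 1.0 kcal/mol of each other are too close to call; otherwise the more negative one is named as the lower; the structures of reactants and products were optimised once, at B3LYP-D3(BJ)/def2-SVP, and their harmonic frequencies come from that level too; only the kind of energy changes; level and medium stay B3LYP-D3(BJ)/def2-SVP and the gas phase; each free energy is that of ideal gases at 1 atm and 298.15 K; where one molecule becomes two, vibration is traded for the free motion of a further molecule, and the entropy so gained puts the reaction energy in free energy below the electronic one. For the reaction energy in electronic energy the calculation returns 9.5 kcal/mol for the cyanomethyl member and 12.3 kcal/mol for the propyl member: a difference of 2.8 kcal/mol, and the cyanomethyl member lies lower. In free energy the cyanomethyl member shows a reaction energy of -4.6 kcal/mol, the propyl member one of -1.8 kcal/mol: a difference of 2.8 kcal/mol, and the cyanomethyl member lies lower. Subtracting the cyanomethyl member's reaction energy from the propyl member's gives the energy of a formal exchange: the propyl member's reaction forwards, the cyanomethyl member's backwards. Between electronic energy and free energy the shifts in reaction energy are -14.1 kcal/mol for the cyanomethyl member, -14.1 kcal/mol for the propyl member: the difference stays at +2.8 kcal/mol, the same to the tenth. From 264 reactions of this class 320 pairs were formed and counted: by size, reaction energies shift by 14.8 kcal/mol in the median and differences change by 0.3 kcal/mol; eight in ten differences change by no more than 0.7 kcal/mol; ranking is possible in electronic energy for 192 pairs: in free energy the ranking comes out the same in 163, opposite in none, too close to call in 29; this pair was itself counted. For one more pair from the class, the difference in electronic energy serves as the estimate in free energy, to within 0.7 kcal/mol eight times out of ten; the lower member stays the lower in 163 of 192 pairs that can be ranked; single reaction energies are shifted at least twice as much, 14.8 kcal/mol against 0.3 kcal/mol in the median; what is measured is the change of the kind of energy, not the error of the harmonic treatment. In this pair the difference is the same to the tenth at both settings, within the rule's 0.7 kcal/mol; and the cyanomethyl member keeps the lower reaction energy from electronic energy to free energy.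

How often such an estimate holds was counted on some computed cases of the class; for further cases it may hold less often.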